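Bonds to break in `O=[S@:1]1[CH2:5][C:8](Oc2ccccc2)=[CH:6][CH2:2][O:4]1>>O=[S:1]=[O:4].c1ccc(O[C:8](=[CH2:5])[CH:6]=[CH2:2])cc1`: C5-S1 and C2-O4; bonds to take up to double: C5-C8, C6-C2 and O4-S1. The step drawn here, read from left to right, is a retro-hetero-Diels-Alder loss of sulfur dioxide from a sultine to a diene.

Start with the reactant, `O=[S@:1]1[CH2:5][C:8](Oc2ccccc2)=[CH:6][CH2:2][O:4]1`. It is a ring of six atoms, running S1, C5, C8, C6, C2, O4 and back to S1. S1 is a stereocentre. It carries one oxygen outside the ring, double-bonded, and holds two ring bonds, one to the methylene carbon C5 and one to O4. O4 is the ring oxygen, and its other bond goes to C2, a second methylene carbon. The one carbon-carbon double bond drawn in the ring is C8-C6. C6 bears a single hydrogen. C8 bears the phenoxy group, attached through the oxygen of that group, and the phenyl ring takes no part in any bond change. No hydrogen changes its atom either.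

C5-S1 breaks and C2-O4 breaks, which opens the ring at two places and cuts out S1 with O4. C8-C6 drops to a single bond. The step gives two molecules. One is `O=[S:1]=[O:4]`, where S1 now bears O4 and its original oxygen, each by a double bond. The other is the diene `[CH2:2]=[CH:6][C:8](=[CH2:5])Oc1ccccc1`, with C5-C8 and C6-C2 as its two double bonds, C5 and C2 as its methylene ends, and the phenoxy group on C8. At the saddle point the reacting atoms form a ring of six atoms, of endo shape.

On geometries from B3LYP-D3(BJ)/def2-SVP throughout: electronic energies in the gas phase, with barriers from the reactant at its lowest located minimum. At B3LYP/def2-SVP this step's barrier is 18.4 kcal/mol, at B3LYP-D3(BJ)/def2-SVP 17.7 kcal/mol: a move by -0.7 kcal/mol. Among the 105 steps of its class computed alike the median move is -0.6 kcal/mol; between -2.0 kcal/mol and +0.1 kcal/mol lie eight of ten: this step lies inside that span. What to allow for on a next step of this class computed alike: 1.4 kcal/mol around the barrier at B3LYP/def2-SVP with the class's median added, as in eight of ten or more of these steps. On this step itself 18.4 kcal/mol with the median added gives 17.8 kcal/mol, 0.1 kcal/mol from the 17.7 kcal/mol at B3LYP-D3(BJ)/def2-SVP: within that allowance; with nothing added the two barriers lie 0.7 kcal/mol apart; this step is one of the 105 steps counted.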